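`CC(=O)OCC(C)(C)[c:7]1[n:9][s:6][c:3](=O)[o:4]1>>CC(=O)OCC(C)(C)[C:7]#[N+:9][S-:6].O=[C:3]=[O:4]`

`CC(=O)C(C)(C)[c:7]1[n:9][s:6][c:3](=O)[o:4]1>>CC(=O)C(C)(C)[C:7]#[N+:9][S-:6].O=[C:3]=[O:4]`

Each of the two reactions drawn here, read from left to right, is a loss of carbon dioxide from a 1,3,4-oxathiazol-2-one to a nitrile sulfide.

Both members share a five-membered ring whose atoms run C7, N9, S6, C3, O4 and back to C7. C3 carries an exocyclic carbonyl oxygen, and C7 carries a quaternary carbon bearing two methyl groups. In each reaction C7-O4 breaks and S6-C3 breaks, so the ring comes apart into two fragments; no new bond forms between atoms that were apart. C3-O4 rises to a double bond, and C7-N9 rises to a triple bond. The one group that is changed stands on the quaternary carbon, next to C7, and it touches none of the ring atoms. In the acetoxymethyl member that group is a methylene linked through the ester oxygen to an acetyl carbonyl. In the acetyl member the ketone carbonyl is bonded directly to the quaternary carbon and carries a methyl group. Neither group takes part in a drawn bond change. The products are carbon dioxide, built from C3, O4 and the exocyclic oxygen, and a nitrile sulfide, in which the quaternary carbon stays on C7, N9 bears the positive charge and S6 the negative charge.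

The zero of both barriers is the reactant at its lowest located minimum; the geometries come from B3LYP-D3(BJ)/def2-SVP for both levels; a gap is called only where it is larger than 1.0 kcal/mol; electronic energy and the gas phase apply to every barrier here.

For the acetoxymethyl member the barrier at M06-2X/def2-TZVP is 41.1 kcal/mol, for the acetyl member it is 37.8 kcal/mol: the two lie 3.3 kcal/mol apart, and the acetyl member has the lower barrier.

The acetoxymethyl member comes to a barrier of 41.8 kcal/mol at ωB97M-V/def2-TZVP, the acetyl member to one of 38.8 kcal/mol, a gap of 3.0 kcal/mol with the acetyl member as the lower.

The barriers move by +0.7 kcal/mol for the acetoxymethyl member and by +1.0 kcal/mol for the acetyl member between M06-2X/def2-TZVP and ωB97M-V/def2-TZVP: the gap (the acetyl member's barrier less the acetoxymethyl member's) goes from -3.3 kcal/mol to -3.0 kcal/mol and so moves by 0.3 kcal/mol.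

For the 189 pairs counted in this class, which 157 reactions make up, barriers move by 1.1 kcal/mol in the median, gaps by 0.1 kcal/mol, each taken without its sign; in eight of ten pairs the gap moves by 0.3 kcal/mol at most; 97 of the pairs have a gap that is called at M06-2X/def2-TZVP: at ωB97M-V/def2-TZVP the order is kept in 96 of these, turned round in none and too close to call in 1; the count takes in this pair too.

Turning to a further pair of the class, the gap at M06-2X/def2-TZVP stands for the gap at ωB97M-V/def2-TZVP, give or take 0.3 kcal/mol in eight cases of ten; the barriers themselves move at least twice as far: 1.1 kcal/mol in the median against 0.1 kcal/mol; these numbers leave aside how near either level comes to the truth.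

Worked on this pair: a move of 0.3 kcal/mol, within the allowance of 0.3 kcal/mol; the pair's order holds: the acetyl member has the lower barrier at M06-2X/def2-TZVP and at ωB97M-V/def2-TZVP.

How often such an estimate holds was counted on some computed cases of the class; for further cases it may hold less often.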